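On seeing `c1ccc(-c2cccc(c2C)-c2oc3CC[N:5](Cc3n2)C)cc1.[Br:6][CH2:1]C=C>>C=C[CH2:1][N@@+:5]1(C)CCc2oc(-c3cccc(-c4ccccc4)c3C)nc2C1.[Br-:6]`, the forecaster pictured the lone pair of the ring nitrogen N5 attacking C1 from the back while bromide left. The drawing shows a substitution of halide by a tertiary amine. The bonds at stake are N5-C1, which forms, and C1-Br6, which breaks. In the reactants N5 carries a methyl group and two ring carbons, and C1 carries the bromine and the vinyl group. In the product N5 bears a formal positive charge and the bromine has left as bromide.

The forecaster reasoned that two neutral partners would become a charge-separated pair, with only their mutual attraction and the polarisability of the large molecule to ease that separation. It concluded that the transition state should be fairly late and strongly polar. The carbon-bromine bond should be well stretched there, and the new nitrogen-carbon bond should be substantially formed but clearly longer than in the product.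

On the height of the barrier, bromide should be a good leaving group, and the vinyl group beside C1 should help by overlapping with the changing bonds. The forecaster assumed that N5 would be a fairly basic amine, and it thought the nearby oxazole ring would draw on its electrons only slightly. The forecaster judged that the tied-back ring and the primary carbon would leave the approach open. Against all this, the cost of separating charge should still weigh heavily, and the forecaster reasoned that the bound partners would give up some favourable contact.

Now for the calculation. Behind the geometries and energies stands a neural network potential named OrbMol v2. Energies are gas-phase electronic energy, measured from the complex of both partners, save where noted. The step comes out with a 25.6 kcal/mol barrier. The blind forecast of 15.0 kcal/mol for the barrier ended up 10.6 kcal/mol too low. The path started from one initial conformer.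

The geometry around C1 shows N5-C1-Br6 at 164° in the transition state. GFN2-xTB yielded both the charges and the Wiberg bond orders. The two changing bonds appear with N5-C1 with a bond order of 0.36 at the transition state and C1-Br6 with a bond order of 0.44.

For the new bond, the calculation sets an N5-C1 distance of 1.52 Å at the product end beside N5-C1 of length 1.96 Å at the transition state. The guess of 2.07 Å for N5-C1 ended up 0.11 Å too long. On the breaking side, the structures give C1-Br6 at 1.96 Å at the path's reactant end and a C1-Br6 distance of 2.57 Å in the transition state. The forecast of 2.47 Å for C1-Br6 came out 0.10 Å too short. The potential mimics ωB97M-V in def2-TZVPD.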